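`C[C:7](/[CH:4]=[C:3](/c1c(F)c(F)c(F)c(F)c1F)[CH:5]=[CH2:1])=[C:8]=O`

Which bonds have to be made and broken here? You will name them by their atom labels, C8-C1 and the five around it, so take the step as drawn: `C[C:7](/[CH:4]=[C:3](/c1c(F)c(F)c(F)c(F)c1F)[CH:5]=[CH2:1])=[C:8]=O>>C[C:7]1=[CH:4][C:3](c2c(F)c(F)c(F)c(F)c2F)=[CH:5][CH2:1][C:8]1=O`. The step drawn here, read from left to right, is a six-electron ring closure of a dienylketene to a cyclohexa-2,4-dienone.

Look at the reactant, `[CH2:1]=[CH:5]/[C:3](=[CH:4]\[C:7](C)=[C:8]=O)c1c(F)c(F)c(F)c(F)c1F`. What do you see? A chain of six carbon atoms runs C8, C7, C4, C3, C5, C1. At one end, C8 is the ketene carbon: it has a double bond to oxygen and a double bond to C7, and it bears no hydrogen. C7 carries a methyl group. C4 carries one hydrogen and has a double bond to C3. C3 carries the pentafluorophenyl group and is joined to C5 by a single bond. C5 carries one hydrogen and has a double bond to C1, and C1 is the methylene end of the chain, with two hydrogens.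

Which bond is made? C8-C1 forms, between the two ends of the chain. And which is broken? Every pair of atoms bonded in the reactant stays bonded, so the other five changes are changes of order. C8-C7 drops to a single bond, C4-C3 drops to a single bond, and C5-C1 drops to a single bond. Meanwhile C7-C4 rises to a double bond, and C3-C5 rises to a double bond.

What is new in the product, `C[C:7]1=[CH:4][C:3](c2c(F)c(F)c(F)c(F)c2F)=[CH:5][CH2:1][C:8]1=O`? A six-membered carbon ring, closed by C8-C1, in which C8 is now a ring ketone carbon and C1 a ring methylene.

The geometries come from B3LYP-D3(BJ)/def2-SVP; the barriers, electronic energies in the gas phase, count from the minimum at the reactant end of the path. This step's barrier is 5.4 kcal/mol at B3LYP-D3(BJ)/def2-SVP and 6.5 kcal/mol at B3LYP-D3(BJ)/def2-TZVP: it moves by +1.1 kcal/mol. Over 44 steps of the class, computed alike, that change has a median of +1.0 kcal/mol; its middle eight tenths run from +0.9 kcal/mol to +1.2 kcal/mol: this step lies inside that span. The barrier at B3LYP-D3(BJ)/def2-SVP with the class's median added came within 0.2 kcal/mol of the barrier at B3LYP-D3(BJ)/def2-TZVP in eight of ten or more of these steps: allow for as much on a next step of the class. Held against this step: the sum, 6.4 kcal/mol, lies 0.1 kcal/mol from the barrier at B3LYP-D3(BJ)/def2-TZVP, 6.5 kcal/mol: inside the allowance.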